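Start with what you can read off the drawing: `Br[C:4]([CH:5]=[CH2:2])=[CH2:9].N#Cc1cccc([CH:1]=[O:6])c1>>N#Cc1cccc([C@H:1]2[CH2:2][CH:5]=[C:4](Br)[CH2:9][O:6]2)c1`. Which groups sit near the reacting atoms? On the diene `[CH2:2]=[CH:5][C:4](=[CH2:9])Br`, the bromine stands on C4, and C4 is bonded to the methylene end C9 and to C5. The aldehyde `N#Cc1cccc([CH:1]=[O:6])c1` brings its carbonyl, C1 and O6, with the cyano group out on the ring. Two bonds form, C2-C1 and C9-O6, and the drawn product holds a ring of six atoms. C4 forms no new bond itself; it stands right beside C9, which does.

Now make the one change: put a trifluoromethyl group on C4 in place of the bromine, which gives `C=CC(=C)C(F)(F)F`. The aldehyde stays the same.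

What would you expect from these structures? The forecaster reasoned that the trifluoromethyl group would pull density out of the whole diene and make C9 a poorer partner for the oxygen. Bromine should withdraw more weakly, and its lone pairs should give density back to C9. The forecaster concluded that the bromo member would have the lower barrier, and it guessed at the gap between the two.

Unless something else is named, barriers are counted from the separated molecules and given in electronic energy, in the gas phase, at ωB97M-V/def2-TZVP//B3LYP-D3(BJ)/def2-SVP. On the order of the two members, the blind forecast that the bromo member would have the lower barrier does not hold: the barrier in electronic energy above the separated molecules at ωB97M-V/def2-TZVP//B3LYP-D3(BJ)/def2-SVP in the gas phase for the bromo member, 27.3 kcal/mol, is higher than that for the trifluoromethyl member, 24.8 kcal/mol. In the calculation, the barrier in electronic energy above the separated molecules at ωB97M-V/def2-TZVP//B3LYP-D3(BJ)/def2-SVP in the gas phase of the trifluoromethyl member lies 2.5 kcal/mol below that of the bromo member. The blind forecast of 2.5 kcal/mol for the gap by which the bromo member would lie below the other, both barriers taken in electronic energy above the separated molecules at ωB97M-V/def2-TZVP//B3LYP-D3(BJ)/def2-SVP in the gas phase, came out 5.0 kcal/mol too large.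

Now the transition states. In both members the reacting atoms form a ring of six atoms, and the shape is exo. By bond order is meant the Wiberg bond order in the IAO basis, at B3LYP-D3(BJ)/def2-SVP. The changed group stands beside C9. The bond to ask about is C9-O6, then its partner C2-C1. How far has each come? At the transition state of the bromo member, C9-O6 and C2-C1 are about equally far along, and C9-O6 and C2-C1 are about equally far along at the transition state of the trifluoromethyl member. Look at the progress of the bonds across the pair: the two members are about the same in the mean share of their change in bond order that the two forming bonds have made, the share of its change in bond order that C2-C1 has made, the share of its change in bond order that C9-O6 has made and the synchronicity, all at the transition state. Where on the path does each saddle point stand? The transition state is central in both members.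

Past the saddle point, C5-C4 rises to a double bond and C4-C9, C2-C5 and C1-O6 drop to single bonds, as the drawn product shows. Where does the step end? The reaction energy in electronic energy between the separate, relaxed molecules of the two sides at ωB97M-V/def2-TZVP//B3LYP-D3(BJ)/def2-SVP in the gas phase for the trifluoromethyl member, -27.6 kcal/mol, is lower than that for the bromo member, -26.4 kcal/mol. One last look at the barriers: the barrier in electronic energy above the separated molecules at B3LYP-D3(BJ)/def2-SVP in the gas phase for the trifluoromethyl member, 19.7 kcal/mol, is lower than that for the bromo member, 21.9 kcal/mol.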